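`C[C:1](C)=[CH:3]Br.C[C:2](=[O:4])[O:9][OH:7]>>C[C:1]1(C)[C@@H:3](Br)[O:7]1.C[C:2]([OH:4])=[O:9]`

`C[C:1](C)=[CH:3]OC(F)(F)F.C[C:2](=[O:4])[O:9][OH:7]>>C[C:1]1(C)[C@H:3](OC(F)(F)F)[O:7]1.C[C:2]([OH:4])=[O:9]`

Each of the two reactions drawn here, read from left to right, is an epoxidation of an alkene by a peracid (the Prilezhaev reaction).

Just one thing changes between the two drawings: the group on C3. In the bromo member C3 carries a bromine atom; in the trifluoromethoxy member it carries a trifluoromethoxy group, joined to C3 through that group's oxygen. The rest of the drawing is the same in both. In each alkene, C1 carries two methyl groups and is double-bonded to C3, which also holds one hydrogen. The oxidant in both is peracetic acid: C2 bears a methyl group and the carbonyl oxygen O4, and is also joined to O9, which leads on through O7 to the acidic hydrogen H7. Both reactions make and break the same bonds. O7 leaves the peracid, as O7-O9 breaks and O7-H7 breaks. O7 then bonds to both alkene carbons: C1-O7 and C3-O7 form. H7 moves to the carbonyl oxygen, and H7-O4 forms. The changed group stands directly on C3, an atom that gains a bond to O7. The products are an epoxide closed by C1, C3 and O7, with the two methyl groups on C1 and the changed group on C3, and acetic acid, with the former H7 now on O4.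

The two barriers have the same kind of zero: the separated molecules; the energies in both media rest on the geometries optimised in the gas phase; all barriers here are electronic energies from one level, B3LYP-D3(BJ)/def2-SVP; no lower barrier is named where the two lie within 1.0 kcal/mol.

In the gas phase, the bromo member has a barrier of 12.8 kcal/mol and the trifluoromethoxy member one of 10.4 kcal/mol; between the two lies a gap of 2.4 kcal/mol, the trifluoromethoxy member being the lower.

The bromo member's barrier stands at 11.3 kcal/mol and the trifluoromethoxy member's at 8.4 kcal/mol in a conductor-like polarizable continuum model of acetonitrile: the two lie 2.9 kcal/mol apart, and the trifluoromethoxy member has the lower barrier.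

The bromo member's barrier moves by -1.5 kcal/mol from the gas phase to the conductor-like model of acetonitrile, the trifluoromethoxy member's by -2.0 kcal/mol; the gap between the two, counted as the trifluoromethoxy member's barrier less the bromo member's, changes from -2.4 kcal/mol to -2.9 kcal/mol, by 0.5 kcal/mol.

With 539 pairs of 397 reactions of this class counted, the same change of medium moves a barrier by 1.7 kcal/mol in the median and a pair's gap by 0.5 kcal/mol, sizes without sign; eight of ten gaps move by 1.3 kcal/mol or less; of the 380 pairs whose gap is called in the gas phase, the order in the conductor-like model of acetonitrile is the same in 320, the reverse in 3 and too close to call in 57; this pair is among those counted.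

When a further pair of the class is taken up, take the gap in the gas phase as the estimate of the gap in the conductor-like model of acetonitrile, usually to within 1.3 kcal/mol; the barriers themselves move at least twice as far: 1.7 kcal/mol in the median against 0.5 kcal/mol; these numbers leave aside how near the continuum model comes to the truth.

The gap of this pair moves by 0.5 kcal/mol, which lies within the 1.3 kcal/mol that covers eight cases of ten; and the order stands: the lower barrier is the trifluoromethoxy member's in the gas phase and in the conductor-like model of acetonitrile.

How often such an estimate holds was counted on some computed cases of the class; for further cases it may hold less often.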